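`FC(F)(F)[C:4]#[N+:8][N-:7]c1ccccc1.Br[C:2]#[CH:9]`

Two bonds have to be made in this step, C4-C9 and N7-C2, and the drawing marks none for breaking outright. The reaction as drawn is `FC(F)(F)[C:4]#[N+:8][N-:7]c1ccccc1.Br[C:2]#[CH:9]>>FC(F)(F)[c:4]1[n:8][n:7](-c2ccccc2)[c:2](Br)[cH:9]1`.

As drawn, from left to right, this step is a 1,3-dipolar cycloaddition of a nitrile imine to an alkyne.

Take the two partners atom by atom. In `FC(F)(F)[C:4]#[N+:8][N-:7]c1ccccc1` the chain runs from C4, which carries the trifluoromethyl group, through N8 to N7, which carries the phenyl ring. A triple bond joins C4 and N8; N8 bears the formal positive charge and N7 the formal negative charge. In `Br[C:2]#[CH:9]` a triple bond joins C2, which carries the bromine, to C9, which carries the hydrogen. The new bonds pair C4 with C9 and N7 with C2.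

The drawn product is `FC(F)(F)[c:4]1[n:8][n:7](-c2ccccc2)[c:2](Br)[cH:9]1`. There C4, N8, N7, C2 and C9 stand in one ring, with the trifluoromethyl group on C4, the phenyl ring on N7 and the bromine on C2. N8 stands between C4 and N7 in both drawings, and C9 and C2 remain neighbours. The new ring of the drawn product has five atoms. The drawing of the product shows neither triple bond of the partners.

Now the atoms can be followed along the path. Unless something else is named, barriers are counted from the complex of the two partners and given in electronic energy, in the gas phase, at B3LYP-D3(BJ)/def2-SVP. By bond order is meant the Wiberg bond order in the IAO basis.

The atoms to watch are the two pairs, C4 with C9 and N7 with C2: once 2% of the stretch of the path in which the bonds change lies behind, the electronic energy at B3LYP-D3(BJ)/def2-SVP in the gas phase has come to 7.1 kcal/mol above the complex of the two partners; C4-C9 measures 2.51 Å (bond order 0.09), N7-C2 measures 2.78 Å (0.06).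

Where, on this stretch, does the transition state lie? The transition state is reached at 17% of the stretch of the path in which the bonds change.

How high does it stand? The calculation gives a barrier that comes to 8.7 kcal/mol in electronic energy above the complex of the two partners at B3LYP-D3(BJ)/def2-SVP in the gas phase. Beside it stands a barrier that comes to 12.2 kcal/mol in electronic energy above the complex of the two partners at ωB97M-V/def2-TZVP//B3LYP-D3(BJ)/def2-SVP in the gas phase.

How far have the forming bonds come at the transition state? At the transition state the two forming bonds stand, on average, at 13% of their change in bond order; under 40% counts as early and over 60% as late, so it is early; the per cent of the stretch measures something else, the place on the way.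

The path runs in one stage.

Do the two new bonds change together or one after the other? Along the path C4-C9 changes before N7-C2. In the computed path, C4-C9 reaches half of its change at 41% of the stretch of the path in which the bonds change, and N7-C2 reaches half of its change at 61% of that stretch.

The same two pairs, C4 with C9 and N7 with C2, are the atoms to look at once more: once 97% of the stretch of the path in which the bonds change lies behind, the electronic energy at B3LYP-D3(BJ)/def2-SVP in the gas phase has come to 86.9 kcal/mol below the complex of the two partners; C4-C9 measures 1.46 Å (bond order 1.24), N7-C2 measures 1.50 Å (1.12).

The point at 97% of that stretch is not the path's end: its energy stands 21.9 kcal/mol above the minimum at the product end of the path.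

The computed path carries a reaction energy of -108.8 kcal/mol in electronic energy between the minima at the two ends of the path at B3LYP-D3(BJ)/def2-SVP in the gas phase.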